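Bonds first, as drawn: `Nc1nc(nc(n1)Nc1ccccc1C)C[N:6]1[C@@H](c2nc3ccccc3s2)CCC1.[CH3:1][Br:9]>>Cc1ccccc1Nc1nc(N)nc(C[N@+:6]2([CH3:1])CCC[C@@H]2c2nc3ccccc3s2)n1.[Br-:9]`. N6-C1 forms. C1-Br9 breaks. Now I read the structures. The substrate holds a five-membered ring with one nitrogen in it. That nitrogen is N6. As drawn, N6 carries three carbons: two in the ring and the methylene outside it. C1 is the methyl carbon of the bromomethane, and it is bonded to Br9. In the product, N6 carries four carbons and a formal positive charge. Br9 stands alone there as bromide. As drawn, the step is an SN2 attack on an alkyl halide by a tertiary amine.

I want to put a number on the saddle point between these two sides. How high is it? Which kind of energy do I quote? Where does the count begin? I fix my convention now: barriers start from the isolated molecules, as gas-phase electronic energy, if nothing else is said. The source of both geometries and energies is OrbMol v2, which is a neural network potential.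

I take the bare electronic energy first. The saddle point carries a barrier of 17.2 kcal/mol, in electronic energy, above the separate molecules. A single initial conformer stands behind the barrier.

Now I turn to free energy, and one term needs saying. The treatment of low modes after Grimme places each vibration's entropy between that of a harmonic oscillator and that of a free rotor, the softer the vibration the closer to the rotor, while zero-point energy and enthalpy stay harmonic. Free energy (1 atm, 298 K, Grimme's treatment of low modes) instead of electronic energy raises the barrier measured from the separate molecules by 14.3 kcal/mol. I write the result down: the same saddle point carries a barrier of 31.5 kcal/mol, in free energy, above the isolated molecules.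

That leaves the zero. Does the count begin with the two molecules apart, or with the two partners sitting together? I take the second option now and return to electronic energy. Here the saddle point carries a barrier of 26.0 kcal/mol, in electronic energy, above the complex of both partners. Counting from the partners' complex instead of the isolated molecules puts 8.8 kcal/mol on the electronic barrier. I make the same move in free energy, and the saddle point carries a barrier of 28.6 kcal/mol, in free energy, above the two partners' complex. The potential was trained to match ωB97M-V in def2-TZVPD.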